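On seeing the two structures the forecaster thought of one molecule as electron-poor and the other as electron-rich. The step as drawn is `C[C:2](=[O:8])/[CH:7]=[CH:5]/C(F)(F)F.CO/[CH:9]=[CH:1]/C>>CO[C@H:9]1[O:8][C:2](C)=[CH:7][C@H:5](C(F)(F)F)[C@@H:1]1C`. The step drawn here, read from left to right, is a hetero-Diels-Alder reaction of a heterodiene with an alkene. The group on the alkene carbon without the donor sits under the heterodiene's two inner atoms, and the donor group on the alkene points away from them. Partner A is `C[C:2](=[O:8])/[CH:7]=[CH:5]/C(F)(F)F`, which bears C2, C5, C7 and O8, and partner B is `C/[CH:1]=[CH:9]/OC`, which bears C1 and C9.

Reading the drawing atom by atom: in partner A, C5 carries the trifluoromethyl group, C2 carries the methyl group, and O8 is the carbonyl oxygen. In partner B, C9 carries the methoxy group and C1 carries a methyl group. Two bonds form, C5-C1 and O8-C9, and the product ring has six atoms, one of them O8. C2-O8 drops to a single bond, C7-C2 rises to a double bond, C5-C7 drops to a single bond, and C1-C9 drops to a single bond.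

Now the forecaster's line of thought. The forecaster reasoned that the trifluoromethyl group and the carbonyl group make partner A the electron-poor side. It reasoned that the methoxy group pushes density onto C1 of partner B. The forecaster concluded that C1 and C5 would be the best match between the two partners. C5-C1 should be well on its way at the transition state, with a short carbon-carbon distance. O8-C9 should trail strongly, and its distance should stay much greater. The forecaster argued that C9 is the electron-poor end of partner B and that O8 is a weak nucleophilic end. The forecaster reasoned that the trifluoromethyl group and the methoxy group would pull the barrier down and that the methyl group on C1 would add cost at the forming bond. It concluded that the transition state should be early because the ring would still be open at the oxygen end.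

On to the calculation, starting with geometry. How far apart are the atoms of the carbon-carbon contact at the saddle point? The optimised structure has C5-C1 measuring 2.03 Å at the transition state; the forecast of 2.05 Å for C5-C1 turned out 0.02 Å too long, which counts as a hit. And the oxygen end? The same structure has O8-C9 measuring 2.34 Å. The forecast of 2.75 Å for O8-C9 turned out 0.41 Å too long. For scale, the path ends with C5-C1 measuring 1.54 Å at the product end of the path and O8-C9 measuring 1.42 Å.

What motion crosses the saddle point? The calculation locates a single imaginary frequency of 420i cm-1. Of the stretching of the two forming bonds in the imaginary mode, C5-C1 makes up 84%.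

Next, how far the bonds have come. Bond orders are Wiberg bond orders in the IAO basis and charges are IAO charges, at B3LYP-D3(BJ)/def2-SVP. The bond order of C5-C1 at the transition state, 0.48, is larger than that of O8-C9, 0.18. C5-C1 stands at 49% of its change in bond order at the transition state, and O8-C9 stands at 20% of its change in bond order. The two forming bonds have made 34% of their change in bond order on average. The blind forecast that the transition state would be early holds: this is an early transition state.

Now the bonds that each partner brings along. Inside partner A the saddle point has C7-C2 with a bond order of 1.31 at the transition state, C5-C7 with a bond order of 1.36 and C2-O8 with a bond order of 1.52. Partner B contributes C1-C9 with a bond order of 1.37. Along the path C5-C1 changes before O8-C9. Along the path the bonds change in one stage.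

Charge next, since two separate molecules meet here. Partner A has taken up 0.33 e of charge at the transition state, and partner B has given up 0.33 e of charge at the transition state.

Then the energies. Unless something else is named, an energy here is an electronic energy at ωB97M-V/def2-TZVP on geometries from B3LYP-D3(BJ)/def2-SVP in the gas phase and a barrier is counted from the separated molecules. Which orbitals face each other? Partner B offers the HOMO of partner B at -5.8 eV at B3LYP-D3(BJ)/def2-SVP, and partner A offers the LUMO of partner A at -2.4 eV at B3LYP-D3(BJ)/def2-SVP. The gap from the HOMO of partner B to the LUMO of partner A at B3LYP-D3(BJ)/def2-SVP, 3.4 eV, is smaller than the gap from the HOMO of partner A to the LUMO of partner B at B3LYP-D3(BJ)/def2-SVP, 8.3 eV.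

What does it cost to reach the saddle-point geometry? The electronic distortion energy of partner B at B3LYP-D3(BJ)/def2-SVP in the gas phase, 13.4 kcal/mol, is smaller than that of partner A, 19.3 kcal/mol. The two partners then meet with an electronic interaction energy of -24.9 kcal/mol between the two distorted partners at the transition state at B3LYP-D3(BJ)/def2-SVP in the gas phase.

How does the whole step come out? The calculation arrives at a reaction energy of -38.6 kcal/mol between the separate, relaxed molecules of the two sides, in electronic energy at ωB97M-V/def2-TZVP//B3LYP-D3(BJ)/def2-SVP in the gas phase.

What happens with a continuum around the molecules? At B3LYP-D3(BJ)/def2-SVP, in electronic energy, the SMD (solvation model based on density) continuum model of toluene in place of the gas phase raises the barrier, counted from the separated molecules, by 2.0 kcal/mol. At B3LYP-D3(BJ)/def2-SVP, in electronic energy, the SMD (solvation model based on density) continuum model of acetonitrile in place of the gas phase raises the barrier, counted from the separated molecules, by 2.4 kcal/mol.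

Now the height of the climb in the gas phase. With the saddle point and the minima on both sides kept as optimised at B3LYP-D3(BJ)/def2-SVP, the barrier in electronic energy above the separated molecules in the gas phase comes to 7.7 kcal/mol at B3LYP-D3(BJ)/def2-SVP, 8.3 kcal/mol at B3LYP-D3(BJ)/6-31G(d), 10.7 kcal/mol at PBE0-D3(BJ)/def2-TZVP, 12.1 kcal/mol at ωB97X-D/def2-SVP and 15.6 kcal/mol at ωB97M-V/def2-TZVP. The blind forecast of 16.5 kcal/mol for the barrier in electronic energy above the separated molecules at ωB97M-V/def2-TZVP//B3LYP-D3(BJ)/def2-SVP in the gas phase turned out 0.9 kcal/mol too high, which counts as a hit.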